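B: How high is the barrier for this step: `Clc1cc(c(C(O)=O)c([c:4]1)OC[CH:1]=[CH2:6])/C=C/c1ccc2c(cccc2)c1>>c1c(ccc2ccccc21)/C=C/c1cc([c:4]2c(c1C(=O)O)OC[CH:1][CH2:6]2)Cl`?

A: Read the structures first. C4 is the aromatic carbon with the unpaired electron. One neighbour of C4 bears the chlorine, and the other bears the ether oxygen of the allyl group. The remaining ring positions carry the carboxylic acid group and an alkenyl arm ending in a naphthalene unit.

B: What does the drawn product demand?

A: The drawing shows an attack of an aryl radical on an allyl group that closes a six-membered ring.

B: Which bonds change?

A: C6-C4 forms, and C6-C1 becomes single. In the product, C1 carries the unpaired electron. The new ring runs through C4, C6, C1, the methylene carbon, the ether oxygen and the aromatic carbon bearing that oxygen.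

B: How far apart are C4 and C6 in the transition state?

A: The computed structure shows C6-C4 at 2.34 Å at the transition state, against C6-C4 at 1.51 Å in the path's last minimum.

B: And how much has the alkene bond stretched?

A: The computation shows C6-C1 measuring 1.32 Å at the start of the path, C6-C1 at 1.34 Å at the saddle point and C6-C1 at 1.48 Å in the path's last minimum.

B: Now the height I asked about.

A: The origin of energies and geometries is OrbMol v2 (a neural network potential). In what follows, gas-phase electronic energy is meant, measured from the starting minimum. The ring closure needs a 5.2 kcal/mol barrier. The path started from one initial conformer.

B: And where does the step finish?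

A: The ring closure comes with a reaction energy of -41.2 kcal/mol, between the two end minima. The potential mimics ωB97M-V/def2-TZVPD.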